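Which bonds change in `c1ccc(O/[CH:4]=[CH:6]/[CH2:5][SiH3:3])cc1>>c1ccc(O[C@@H:4]([SiH3:3])[CH:6]=[CH2:5])cc1`, and how far does its barrier depend on the kind of calculation behind it?

Si3-C4 is the bond to be made, and Si3-C5 is the bond to be broken. As drawn, from left to right, this step is a 1,3-silyl shift of an allylsilane.

Let us go through the reactant slowly, beginning at the phenyl end. A benzene ring, six carbons as drawn, carries an oxygen, and that oxygen is joined to C4. C4 bears one hydrogen and is double-bonded to C6, which also bears one hydrogen. Across this double bond the oxygen and C5 stand trans as drawn. C5 is a methylene carbon, joined to C6 on one side and to Si3 on the other. Si3 carries three hydrogens. The three carbons C4, C6 and C5 thus make a chain, with the oxygen on one end and the silyl group on the other.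

Now the change itself. Si3 has to leave C5 and end up on C4, the carbon that already holds the oxygen. Along the chain, C5-C6 rises to a double bond and C6-C4 drops to a single bond. The phenyl ring and the bond from the oxygen to C4 appear among the changes on neither side.

In the product, `[CH2:5]=[CH:6][C@H:4]([SiH3:3])Oc1ccccc1`, C4 is a saturated carbon bearing four different substituents: the oxygen, Si3, one hydrogen and C6. It is drawn as a stereocentre of one definite configuration. The new double bond joins C6 to C5, which is now a methylene end.

On geometries from B3LYP-D3(BJ)/def2-SVP throughout: electronic energies in the gas phase, with barriers from the reactant at its lowest located minimum. Between B3LYP-D3(BJ)/def2-SVP and ωB97M-V/def2-TZVP this step's barrier moves by -1.7 kcal/mol: from 53.4 kcal/mol to 51.7 kcal/mol. For that change the class's median is -1.5 kcal/mol over 138 steps computed alike; eight of ten lie between -2.7 kcal/mol and 0.0 kcal/mol; this step lies inside that span. In eight of ten or more of these steps the class's median, added to the barrier at B3LYP-D3(BJ)/def2-SVP, gave the barrier at ωB97M-V/def2-TZVP to within 1.5 kcal/mol: on a next step of the class computed alike allow for that much. For this step too the sum came within the allowance: 51.9 kcal/mol, 0.2 kcal/mol from its barrier at ωB97M-V/def2-TZVP; taken as it is, the barrier at B3LYP-D3(BJ)/def2-SVP misses that at ωB97M-V/def2-TZVP by 1.7 kcal/mol; this step is one of the 138 steps counted.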